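The forecaster judged the reaction `[N-:6]=[N+:1]=[O:2].C[C:8]#[C:4]c1ccco1>>C[c:8]1[n:6][n:1][o:2][c:4]1-c1ccco1` a reluctant one at first sight. As drawn, from left to right, this step is a 1,3-dipolar cycloaddition of nitrous oxide to an alkyne. Partner A is `[N-:6]=[N+:1]=[O:2]`, which bears N1, O2 and N6, and partner B is `C[C:8]#[C:4]c1ccco1`, which bears C4 and C8. As drawn, N1 stands between N6 and O2, with a formal negative charge on N6 and a formal positive charge on N1, and a triple bond joins C4 to C8. The furan ring sits on C4 and the methyl group on C8. Two bonds form, O2-C4 and N6-C8, and they close a five-membered ring in which O2 is joined to N1 and C4, and N6 to N1 and C8.

The forecaster reasoned that N6 would be only weakly nucleophilic and that O2 would be a poor electrophilic end. It argued that both new bonds would cost a lot of distortion before any stabilizing overlap appeared. The forecaster judged that the alkyne would be an unremarkable partner with no strong acceptor on its pi system. The forecaster concluded that these costs would set the height of the barrier.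

The forecaster thought that the furan ring would be a good pi donor. It reasoned that electron flow out of the alkyne would start at C8 and that N6 would begin to bond there. Positive character should build at C4 and should spread into the furan ring. The forecaster expected N6-C8 to be the advanced bond, while O2-C4 should trail with O2 still weakly engaged. The forecaster reasoned that a fragile product and reluctant partners would make the transition state central.

The energies come in with one convention: unless the sentence names something else, read every energy as electronic energy at ωB97M-V/def2-TZVP on geometries from B3LYP-D3(BJ)/def2-SVP in the gas phase and every barrier as measured from the complex of the two partners. With the saddle point and the minima on both sides kept as optimised at B3LYP-D3(BJ)/def2-SVP, the barrier in electronic energy above the complex of the two partners in the gas phase comes to 28.7 kcal/mol at B3LYP-D3(BJ)/def2-SVP, 28.0 kcal/mol at B3LYP/6-31G(d), 26.5 kcal/mol at B3LYP-D3(BJ)/6-31G(d), 34.2 kcal/mol at M06-2X/6-311+G(d,p) and 33.3 kcal/mol at ωB97M-V/def2-TZVP. The blind forecast of 29.0 kcal/mol for the barrier in electronic energy above the complex of the two partners at ωB97M-V/def2-TZVP//B3LYP-D3(BJ)/def2-SVP in the gas phase was 4.3 kcal/mol too low.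

The cost of reaching the saddle point can be split between the partners. The electronic distortion energy of partner A at B3LYP-D3(BJ)/def2-SVP in the gas phase, 29.8 kcal/mol, is larger than that of partner B, 11.1 kcal/mol. Set against these costs stands an electronic interaction energy of -16.2 kcal/mol between the two distorted partners at the transition state at B3LYP-D3(BJ)/def2-SVP in the gas phase. On the frontier orbitals, the gap from the HOMO of partner B to the LUMO of partner A at B3LYP-D3(BJ)/def2-SVP, 5.3 eV, is smaller than the gap from the HOMO of partner A to the LUMO of partner B at B3LYP-D3(BJ)/def2-SVP, 8.8 eV. The whole step comes with a reaction energy of -41.1 kcal/mol at ωB97M-V/def2-TZVP//B3LYP-D3(BJ)/def2-SVP in the gas phase, in electronic energy, between the minima at the two ends of the path.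

Geometry is the next question. The optimised saddle point, where the reacting atoms form a ring of five atoms, has an N6-C8 distance of 1.97 Å at the transition state. The forecast of 2.12 Å for N6-C8 was 0.15 Å too long, which counts as a hit. The second new bond comes out with an O2-C4 distance of 2.26 Å. The forecast of 2.50 Å for O2-C4 was 0.24 Å too long. For comparison, the finished ring has an O2-C4 distance of 1.34 Å at the product end of the path and an N6-C8 distance of 1.37 Å.

The electronic description needs its own convention: charges are IAO charges and bond orders are Wiberg bond orders in the IAO basis, at B3LYP-D3(BJ)/def2-SVP. In this description, partner B has given up 0.13 e of charge at the transition state. The new bonds stand at the saddle point with O2-C4 with a bond order of 0.22 at the transition state and N6-C8 with a bond order of 0.41. Among the bonds already present, the calculation has O2-N1 with a bond order of 1.45, N1-N6 with a bond order of 2.08 and C4-C8 with a bond order of 2.33. O2-C4 stands at 19% of its change in bond order, and N6-C8 stands at 32% of its change in bond order. The path runs in one stage, and along the path O2-C4 lags behind N6-C8. The two forming bonds have made 26% of their change in bond order on average at the transition state. The blind forecast that the transition state would be central does not hold: the saddle point is early.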